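The forecaster judged this step from the drawn structures and the bonds that change, with no number of the calculation in hand. The reaction as drawn is `c1c(cccc1)NC(C[N:2](Cc1occc1)Cc1occc1)=O.[CH3:6][Cl:8]>>c1ccoc1C[N+:2]([CH3:6])(Cc1occc1)CC(=O)Nc1ccccc1.[Cl-:8]`. In the substrate, N2 carries two methylene arms that each end in a furan ring, and a third methylene next to the amide carbonyl. The chloromethane brings C6 and Cl8. N2-C6 forms and C6-Cl8 breaks, which leaves a positively charged nitrogen and a chloride ion. In kind, the step is a halide displacement at carbon by a tertiary amine.

The forecaster reasoned that two neutral partners would have to separate charge in this step. It expected the lone pair of N2 to attack C6 from the back, with chloride leaving along the same line. It thought the three substituents on N2 would withdraw slightly by induction, so that this amine should be somewhat less nucleophilic than a simple trialkylamine. The forecaster also expected a weak internal contact between the amide hydrogen and N2 to be partly given up, at a small added cost. Against these costs, it reasoned that the polarisable furan rings and phenyl amide should help to stabilise the developing ion pair. It expected the amide dipole to orient favourably towards the positive centre, and it judged the methyl electrophile to be as unhindered as possible. The forecaster concluded with a single figure for the barrier from these opposing considerations. For the geometry it expected a late transition state. It reasoned that C6-Cl8 should be stretched well past its normal length, and that N2-C6 should be close to its final length.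

Energies and geometries were computed with OrbMol v2, which is a neural network potential. Gas-phase electronic energy is meant, counted from the partners' complex, unless noted. The computation shows a barrier of 37.5 kcal/mol: the blind forecast of 25.0 kcal/mol for the barrier came out 12.5 kcal/mol too low. The barrier rests on one starting conformer.

The geometry comes now, and GFN2-xTB yielded charges and Wiberg bond orders. Inside the chloromethane, the reactant has a C6-Cl8 length of 1.79 Å at the reactant end. At the transition state the optimised structure has C6-Cl8 at 2.35 Å at the saddle; the guess of 2.38 Å for C6-Cl8 turned out 0.03 Å too long. The same structure has C6-Cl8 with a bond order of 0.50. On the nitrogen side, the product has N2-C6 of length 1.50 Å at the product end of the path. The transition state carries N2-C6 with a bond order of 0.41 at the saddle point. Its geometry has N2-C6 at 1.95 Å at the saddle, and the forecast of 1.98 Å for N2-C6 came out 0.03 Å too long. Even so, N2-C6 at the saddle is further from its final length than the forecaster's word "close" suggested. The potential imitates ωB97M-V in def2-TZVPD.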